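`O=[C:1]1[CH2:9][CH2:5][C@@H:6]1c1ncco1`

The bonds in question are C6-C5 and C9-C1 in `O=[C:1]1[CH2:9][CH2:5][C@@H:6]1c1ncco1>>O=[C:1]=[CH:6]c1ncco1.[CH2:9]=[CH2:5]`: both break, and nothing joins two atoms that start apart. As drawn, from left to right, this step is a [2+2] cycloreversion of a cyclobutanone to a ketene and an alkene. The reactant `O=[C:1]1[CH2:9][CH2:5][C@@H:6]1c1ncco1` has a four-membered carbon ring made of C1, C9, C5 and C6. C1 is the ketone carbon and carries the oxygen. C9 and C5 are methylene carbons, each with two hydrogens. C6 is the one stereocentre as drawn: it carries a hydrogen and an oxazole ring, attached through the ring carbon that stands between the ring nitrogen and the ring oxygen. Loss of the two bonds opens the ring across its middle and leaves two molecules. In the ketene `O=[C:1]=[CH:6]c1ncco1`, C6-C1 rises to a double bond: C1 now bears two double bonds, one to oxygen and one to C6, while C6 keeps its hydrogen and oxazole ring and is a stereocentre no longer. In ethylene `[CH2:9]=[CH2:5]`, C5-C9 rises to a double bond between two methylene ends. Geometries from B3LYP-D3(BJ)/def2-SVP; on them electronic energies in the gas phase, barriers from the reactant at its lowest located minimum. The barrier of this step: 44.9 kcal/mol at B3LYP-D3(BJ)/def2-SVP; 42.1 kcal/mol at B3LYP-D3(BJ)/def2-TZVP; the move, -2.8 kcal/mol. Over 44 steps of the class, computed alike, that change has a median of -3.5 kcal/mol; its middle eight tenths run from -4.3 kcal/mol to -3.1 kcal/mol: this step lies over the upper end of that span. Take the barrier at B3LYP-D3(BJ)/def2-SVP of a next step computed alike and add the median of its class; the barrier at B3LYP-D3(BJ)/def2-TZVP should lie within 0.8 kcal/mol of that: the sum lay that near in eight of ten or more of the steps counted. Left as it stands, this step's 44.9 kcal/mol at B3LYP-D3(BJ)/def2-SVP lies 2.8 kcal/mol from its barrier at B3LYP-D3(BJ)/def2-TZVP; the sum with the median, 41.4 kcal/mol, is 0.7 kcal/mol off, within the allowance; the allowance is the longer of the span's two sides from the median, so a step beyond the end nearer the median can still lie within the allowance. The 44 steps counted include this step. With the geometries unchanged, a better level, ωB97M-V/def2-TZVP, gives this step a barrier of 53.2 kcal/mol.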